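A: In `N#C[C:5]1=[C:4](C#N)[C@H:2]2[CH2:9][CH2:6][C@@H:10]1[CH:1]=[C:7]2c1cc(F)cc(F)c1>>N#C[c:5]1[c:4](C#N)[cH:2][c:7](-c2cc(F)cc(F)c2)[cH:1][cH:10]1.[CH2:9]=[CH2:6]`, C2-C9 and C10-C6 have to break, and no bond forms between atoms that were apart.

B: Then what is made?

A: C6-C9 rises to a double bond, and `C=C` leaves. The six-membered ring of C2, C4, C5, C10, C1 and C7 becomes the arene `N#C[c:5]1[cH:10][cH:1][c:7](-c2cc(F)cc(F)c2)[cH:2][c:4]1C#N`, with cyano groups on C4 and C5 and the difluorophenyl group on C7. As drawn, from left to right, this step is a retro-Diels-Alder loss of an alkene from a bicyclooctadiene to an arene.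

B: Where do the structures come from?

A: The saddle point and the minima on both sides were optimised at B3LYP-D3(BJ)/def2-SVP in the gas phase. Every other level is a single point on those structures.

B: How high is the barrier, then, and how far does the number differ from one level to the next? And what becomes of the reaction energy?

A: Start with the convention: unless something else is named, an energy here is an electronic energy at B3LYP-D3(BJ)/def2-SVP in the gas phase, and a barrier is counted from the reactant at its lowest located minimum. The calculation gives a barrier of 31.0 kcal/mol in electronic energy above the reactant at its lowest located minimum at B3LYP-D3(BJ)/def2-SVP in the gas phase.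

B: And the first single point?

A: That one returns a barrier of 34.2 kcal/mol in electronic energy above the reactant at its lowest located minimum at M06-2X/6-311+G(d,p)//B3LYP-D3(BJ)/def2-SVP in the gas phase.

B: Its companion with the other basis set?

A: There we find a barrier of 33.7 kcal/mol in electronic energy above the reactant at its lowest located minimum at M06-2X/def2-TZVP//B3LYP-D3(BJ)/def2-SVP in the gas phase.

B: Now the next functional.

A: Its single point yields a barrier of 37.4 kcal/mol in electronic energy above the reactant at its lowest located minimum at PBE0-D3(BJ)/def2-SVP//B3LYP-D3(BJ)/def2-SVP in the gas phase.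

B: And the final pair of levels?

A: The pair opens with a barrier of 39.8 kcal/mol in electronic energy above the reactant at its lowest located minimum at ωB97X-D/def2-SVP//B3LYP-D3(BJ)/def2-SVP in the gas phase. Then comes a barrier of 37.3 kcal/mol in electronic energy above the reactant at its lowest located minimum at ωB97X-D/def2-TZVP//B3LYP-D3(BJ)/def2-SVP in the gas phase.

B: Now the reaction energies, in the same order.

A: The level of the geometry has a 4.8 kcal/mol reaction energy in electronic energy between the separate, relaxed molecules of the two sides at B3LYP-D3(BJ)/def2-SVP in the gas phase. The next two entries are a 6.5 kcal/mol reaction energy in electronic energy between the separate, relaxed molecules of the two sides at M06-2X/6-311+G(d,p)//B3LYP-D3(BJ)/def2-SVP in the gas phase and a 3.9 kcal/mol reaction energy in electronic energy between the separate, relaxed molecules of the two sides at M06-2X/def2-TZVP//B3LYP-D3(BJ)/def2-SVP in the gas phase. Then comes a 15.2 kcal/mol reaction energy in electronic energy between the separate, relaxed molecules of the two sides at PBE0-D3(BJ)/def2-SVP//B3LYP-D3(BJ)/def2-SVP in the gas phase. The final pair consists of an 11.6 kcal/mol reaction energy in electronic energy between the separate, relaxed molecules of the two sides at ωB97X-D/def2-SVP//B3LYP-D3(BJ)/def2-SVP in the gas phase and a 5.9 kcal/mol reaction energy in electronic energy between the separate, relaxed molecules of the two sides at ωB97X-D/def2-TZVP//B3LYP-D3(BJ)/def2-SVP in the gas phase.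

B: Back to the barrier. Counted against the level of the geometry, what does each single point do to it?

A: In electronic energy in the gas phase, the change from B3LYP-D3(BJ)/def2-SVP to M06-2X/6-311+G(d,p)//B3LYP-D3(BJ)/def2-SVP raises the barrier, counted from the reactant at its lowest located minimum, by 3.2 kcal/mol.

B: With the other basis set?

A: In electronic energy in the gas phase, the change from B3LYP-D3(BJ)/def2-SVP to M06-2X/def2-TZVP//B3LYP-D3(BJ)/def2-SVP raises the barrier, counted from the reactant at its lowest located minimum, by 2.7 kcal/mol.

B: The next one along?

A: In electronic energy in the gas phase, the change from B3LYP-D3(BJ)/def2-SVP to PBE0-D3(BJ)/def2-SVP//B3LYP-D3(BJ)/def2-SVP raises the barrier, counted from the reactant at its lowest located minimum, by 6.4 kcal/mol.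

B: And the final pair?

A: In electronic energy in the gas phase, the change from B3LYP-D3(BJ)/def2-SVP to ωB97X-D/def2-SVP//B3LYP-D3(BJ)/def2-SVP raises the barrier, counted from the reactant at its lowest located minimum, by 8.8 kcal/mol. Then, for its partner, in electronic energy in the gas phase, the change from B3LYP-D3(BJ)/def2-SVP to ωB97X-D/def2-TZVP//B3LYP-D3(BJ)/def2-SVP raises the barrier, counted from the reactant at its lowest located minimum, by 6.3 kcal/mol.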